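`C/[CH:5]=[C:8](\C)[CH2:7][C:3](C)(C)[NH2:4]`

I start with the ring in which the bonds change. At the saddle point the reacting atoms form a ring of six atoms: H4, N4, C3, C7, C8, C5. I walk round it on the starting amine `C/[CH:5]=[C:8](\C)[CH2:7][C:3](C)(C)[NH2:4]`. H4 sits on N4. N4 is bonded to C3, the carbon with two methyl groups. C3 is bonded to the methylene C7. C7 is bonded to C8, and C8 is drawn with a double bond to C5. C5 and H4 are not yet joined. That gap is where the ring closes.

Now I push the bonds round. C5-H4 forms. N4-H4 breaks. C3-C7 breaks. That cuts the molecule into two fragments. C3-N4 rises to a double bond, which gives the imine `CC(C)=N`. C7-C8 rises to a double bond. C8-C5 drops to a single bond. The hydrocarbon fragment is then the alkene `[CH2:7]=[C:8](C)[CH2:5]C`, with C7 as its methylene end and C5 carrying the hydrogen that came from nitrogen. One bond forms, two break, three change their order. I commit to that count.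

What is left open? How high is the barrier for this step? What is the energy difference between the two ends of the path? And how does each answer depend on the level named with it?

I need a convention before any energy: what follows is electronic energy at B3LYP-D3(BJ)/def2-SVP in the gas phase wherever nothing else is named, with each barrier counted from the minimum at the reactant end of the path. The geometries were optimised at that level, so I take it as the starting point, and the climb comes out as a barrier of 41.4 kcal/mol in electronic energy above the minimum at the reactant end of the path at B3LYP-D3(BJ)/def2-SVP in the gas phase. For the two ends of the path I note a reaction energy of 10.5 kcal/mol in electronic energy between the minima at the two ends of the path at B3LYP-D3(BJ)/def2-SVP in the gas phase.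

Now I go through the other levels, one name after another. The single points then give a barrier of 42.5 kcal/mol in electronic energy above the minimum at the reactant end of the path at B3LYP/def2-SVP//B3LYP-D3(BJ)/def2-SVP in the gas phase. Stated as a shift, at B3LYP-D3(BJ)/def2-SVP, in electronic energy, the D3(BJ) dispersion term lowers the barrier, counted from the minimum at the reactant end of the path, by 1.2 kcal/mol. The ends of the path are separated by a reaction energy of 8.5 kcal/mol in electronic energy between the minima at the two ends of the path at B3LYP/def2-SVP//B3LYP-D3(BJ)/def2-SVP in the gas phase.

Then the next level by name. I find a barrier of 48.9 kcal/mol in electronic energy above the minimum at the reactant end of the path at M06-2X/def2-TZVP//B3LYP-D3(BJ)/def2-SVP in the gas phase. Against the geometry's own level, going from B3LYP-D3(BJ)/def2-SVP to M06-2X/def2-TZVP//B3LYP-D3(BJ)/def2-SVP, in electronic energy in the gas phase, raises the barrier, counted from the minimum at the reactant end of the path, by 7.5 kcal/mol. Beside it stands a reaction energy of 12.2 kcal/mol in electronic energy between the minima at the two ends of the path at M06-2X/def2-TZVP//B3LYP-D3(BJ)/def2-SVP in the gas phase.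

One level remains. The calculation has a barrier of 50.1 kcal/mol in electronic energy above the minimum at the reactant end of the path at ωB97M-V/def2-TZVP//B3LYP-D3(BJ)/def2-SVP in the gas phase. With it comes a reaction energy of 11.7 kcal/mol in electronic energy between the minima at the two ends of the path at ωB97M-V/def2-TZVP//B3LYP-D3(BJ)/def2-SVP in the gas phase. As for the shift, going from B3LYP-D3(BJ)/def2-SVP to ωB97M-V/def2-TZVP//B3LYP-D3(BJ)/def2-SVP, in electronic energy in the gas phase, raises the barrier, counted from the minimum at the reactant end of the path, by 8.7 kcal/mol.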